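`O=S(=O)(c1ccccc1)[N:8]=[N+:4]=[N-:3].C/[CH:9]=[CH:1]\CC#N`

I have two bonds to make, N8-C1 and N3-C9, and the whole step is `O=S(=O)(c1ccccc1)[N:8]=[N+:4]=[N-:3].C/[CH:9]=[CH:1]\CC#N>>C[C@@H:9]1[N:3]=[N:4][N:8](S(=O)(=O)c2ccccc2)[C@@H:1]1CC#N`. As drawn, from left to right, this step is a 1,3-dipolar cycloaddition of an azide to an alkene.

I start with the azide. N8 is the nitrogen bonded to sulfur, N4 is the middle nitrogen, and N3 is the terminal one. As drawn, N4 carries the plus charge and N3 carries the minus charge. The sulfonyl group on N8 also carries a phenyl ring. So the chain of three nitrogens has two different ends.

Then the alkene. C9 bears the methyl group. C1 bears a methylene group, and that methylene leads to the cyano group. The two substituents are drawn cis across the double bond. So the alkene has two different ends as well.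

Now I pair the ends by their labels. N8 goes to C1, and N3 goes to C9. C1-C9 drops to a single bond. N8-N4 drops to a single bond. The drawn product holds a ring of five atoms: N3, N4, N8, C1 and C9. I check each nitrogen in that ring. N8 is bonded to sulfur, N4 and C1. N3 is bonded to N4 and C9. The drawn product carries no formal charges. C1 and C9 each bear four different groups there. The phenyl ring, the sulfonyl group, the methyl group and the cyano group are drawn alike on both sides.

That settles the structures, so I turn to the calculation. The path runs in one stage. Before any height, I fix the convention: barriers are counted from the complex of the two partners; unless something else is named they are given in electronic energy, in the gas phase, at B3LYP-D3(BJ)/def2-SVP. I fix one more: by bond order is meant the Wiberg bond order in the IAO basis, by charge the IAO charge.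

I look at N8 and C1, and at N3 and C9. At 26% of the stretch of the path in which the bonds change the electronic energy at B3LYP-D3(BJ)/def2-SVP in the gas phase is 17.4 kcal/mol above the complex of the two partners, with N8-C1 at 2.31 Å (bond order 0.14), N3-C9 at 2.36 Å (0.17).

Where does the transition state lie? The transition state lies at 44% of the stretch of the path in which the bonds change.

How far have the bond changes come there? Judged by how far the bond changes have come at the transition state, 34% on average (under 40% early, over 60% late), the transition state is early; the per cent of the stretch says where it lies on the way, which is another measure.

How high is the climb? It comes out as a barrier of 19.8 kcal/mol in electronic energy above the complex of the two partners at B3LYP-D3(BJ)/def2-SVP in the gas phase. Beside it stands a barrier of 24.2 kcal/mol in electronic energy above the complex of the two partners at ωB97M-V/def2-TZVP//B3LYP-D3(BJ)/def2-SVP in the gas phase.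

Now I look again at N8-C1 and N3-C9. At 98% of the stretch of the path in which the bonds change the electronic energy at B3LYP-D3(BJ)/def2-SVP in the gas phase is 9.0 kcal/mol below the complex of the two partners, with N8-C1 at 1.61 Å (bond order 0.87), N3-C9 at 1.54 Å (0.94).

The point at 98% of that stretch is not the path's end: its energy stands 11.2 kcal/mol above the minimum at the product end of the path. The calculation gives a reaction energy in electronic energy between the minima at the two ends of the path at B3LYP-D3(BJ)/def2-SVP in the gas phase that comes to -20.2 kcal/mol.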